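What happens to the bonds when this ketene meets a carbonyl compound, and how high is the barrier?

Good question. Let us begin at the reactant end of the path, with both molecules just as the left side of this scheme draws them: `COc1cccc([C:4](=[O:8])[CH:5]=[C:1]=[O:7])c1.FC(F)(F)[CH:2]=[O:10]>>COc1cccc([C:4]2=[CH:5][C:1](=[O:7])[O:10][C@H:2](C(F)(F)F)[O:8]2)c1`.

The step drawn here, read from left to right, is a [4+2] cycloaddition of an alpha-oxoketene with a carbonyl compound to a 1,3-dioxin-4-one.

Take the left side atom by atom. In the ketene, C4 carries the benzene ring with its methoxy group and is double-bonded to O8. C4 is also joined to C5, which bears one hydrogen, and C5 is double-bonded to C1, the ketene carbon, which in turn is double-bonded to O7. The chain therefore runs O8, C4, C5, C1, and its two ends are O8 and C1. In the carbonyl compound, C2 carries one hydrogen and the trifluoromethyl group and is double-bonded to O10.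

Now the right side. The product ring has six atoms: C4, C5, C1, O10, C2 and O8. Two bonds form, O8-C2 and C1-O10, and each joins one molecule to the other. C1 keeps O7 as a carbonyl oxygen outside the ring and gains O10 as a second oxygen. C4-C5 rises to a double bond. O8-C4, C5-C1 and C2-O10 each drop to a single bond. C2 is now a ring carbon between two oxygens, O8 and O10, and still carries the trifluoromethyl group. The benzene ring with its methoxy group stays on C4.

To follow this along the path, we need two conventions. Unless something else is named, an energy here is an electronic energy at B3LYP-D3(BJ)/def2-SVP in the gas phase, and a barrier is counted from the complex of the two partners. Also, by bond order is meant the Wiberg bond order in the IAO basis.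

Watch the two pairs of atoms that must meet, O8 with C2 and C1 with O10: at 26% of the stretch of the path in which the bonds change the electronic energy at B3LYP-D3(BJ)/def2-SVP in the gas phase is 6.5 kcal/mol above the complex of the two partners, with O8-C2 at 2.11 Å (bond order 0.19), C1-O10 at 2.31 Å (0.09).

Where does the transition state lie? The transition state lies at 41% of the stretch of the path in which the bonds change. Judged by how far the bond changes have come, the transition state is early.

How high is it? In the calculation there is a barrier of 7.1 kcal/mol in electronic energy above the complex of the two partners at B3LYP-D3(BJ)/def2-SVP in the gas phase, and beside it stands a barrier of 10.1 kcal/mol in electronic energy above the complex of the two partners at ωB97M-V/def2-TZVP//B3LYP-D3(BJ)/def2-SVP in the gas phase. The path runs in one stage.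

Look again at O8-C2 and C1-O10: at 74% of the stretch of the path in which the bonds change the electronic energy at B3LYP-D3(BJ)/def2-SVP in the gas phase is 3.5 kcal/mol below the complex of the two partners, with O8-C2 at 1.62 Å (bond order 0.71), C1-O10 at 1.71 Å (0.59).

At 74% of that stretch the path is not yet at its end: the energy there lies 22.1 kcal/mol above the minimum at the product end of the path. The step has a reaction energy of -25.6 kcal/mol in electronic energy between the minima at the two ends of the path at B3LYP-D3(BJ)/def2-SVP in the gas phase.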